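`C[Si](C)(C)[N:4]=[N+:2]=[N-:9].CC[C:1]#[CH:3]`

Look at the ring of five atoms in which everything happens at the saddle point: N4, N2 and N9 from one molecule, C1 and C3 from the other. You can read it straight off the labelled reaction, `C[Si](C)(C)[N:4]=[N+:2]=[N-:9].CC[C:1]#[CH:3]>>CC[c:1]1[n:9][n:2][n:4]([Si](C)(C)C)[cH:3]1`.

What does each molecule bring? The azide `C[Si](C)(C)[N:4]=[N+:2]=[N-:9]` carries a trimethylsilyl group on N4, with N2 in the middle of the chain and N9 at its open end. The alkyne `CC[C:1]#[CH:3]` has an ethyl group on C1 and a hydrogen on C3. Which ends meet? N4-C3 forms, and N9-C1 forms. That puts the silyl-bearing nitrogen next to the carbon that holds the hydrogen, and you arrive at `CCc1cn([Si](C)(C)C)nn1`.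

The saddle point and the minima on both sides of it were optimised at B3LYP-D3(BJ)/def2-SVP in the gas phase. Every other level you will hear about is a single point on those structures. Here is what stays open. How high is the barrier? And how does the number differ when you name another level for the same structures?

You need a convention before any energy is spoken. Write this down: energies are given in electronic energy at B3LYP-D3(BJ)/def2-SVP in the gas phase, unless something else is named, and a barrier is counted from the separated molecules.

Take the shifts before the barriers themselves, and take the levels one basis set after another, then the other functional. Start with the other double-zeta basis set: going from B3LYP-D3(BJ)/def2-SVP to B3LYP-D3(BJ)/6-31G(d)//B3LYP-D3(BJ)/def2-SVP, in electronic energy in the gas phase, lowers the barrier, counted from the separated molecules, by 1.3 kcal/mol. What does the triple-zeta basis set do? Here going from B3LYP-D3(BJ)/def2-SVP to B3LYP-D3(BJ)/def2-TZVP//B3LYP-D3(BJ)/def2-SVP, in electronic energy in the gas phase, raises the barrier, counted from the separated molecules, by 3.7 kcal/mol. And the change of functional? In that case going from B3LYP-D3(BJ)/def2-SVP to ωB97X-D/def2-SVP//B3LYP-D3(BJ)/def2-SVP, in electronic energy in the gas phase, raises the barrier, counted from the separated molecules, by 4.1 kcal/mol.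

Now you can hear the barriers in that same order of levels, beginning with the level of the geometry: keeping the structures of the saddle point and of the minima on both sides as B3LYP-D3(BJ)/def2-SVP gave them, the barrier in electronic energy above the separated molecules in the gas phase is 17.2 kcal/mol at B3LYP-D3(BJ)/def2-SVP, 15.9 kcal/mol at B3LYP-D3(BJ)/6-31G(d), 20.9 kcal/mol at B3LYP-D3(BJ)/def2-TZVP and 21.2 kcal/mol at ωB97X-D/def2-SVP.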